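Look at the reaction as drawn, and start with what sits on the reacting atoms: `C[S@:4](=[O:1])[CH2:2][CH2:3]c1ccc(OC(F)(F)F)cc1>>C[S:4][OH:1].FC(F)(F)Oc1ccc([CH:3]=[CH2:2])cc1`. As drawn, from left to right, this step is a sulfoxide syn elimination.

What do you see at sulfur? S4 carries three things: a methyl group, O1 as a doubly bonded oxygen, and the methylene carbon C2. The reactant is drawn with a defined configuration at S4, so you are looking at one of two mirror forms. What stands next to C2? That is C3, a second methylene carbon, and it is the one joined to the benzene ring. The ring bears a trifluoromethoxy group at the para position, across from the ring carbon that holds C3. Of the two hydrogens on C3, one is named H3, and that is the hydrogen that travels. The named atoms read as one chain: O1 on S4, S4 on C2, C2 on C3, C3 on H3, with O1 and H3 at its two ends.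

Which bonds change? Two break and one forms. H3-C3 breaks and H3-O1 forms, so the hydrogen passes from carbon to oxygen. C2-S4 breaks as well, and that parts the sulfur from the carbon chain. C3-C2 rises to a double bond, and S4-O1 drops to a single bond.

What stands on the right-hand side? Two molecules. One is the new alkene, with C3 holding the ring and one hydrogen, and C2 holding two hydrogens. The other is small: S4 bears the methyl group and O1, and O1 now bears the former H3.

Barriers from the reactant at its lowest located minimum, in electronic energy, in the gas phase, on geometries optimised at B3LYP-D3(BJ)/def2-SVP. From M06-2X/def2-TZVP to ωB97M-V/def2-TZVP this step's barrier goes from 33.1 kcal/mol to 34.8 kcal/mol: by +1.7 kcal/mol. The 48 steps of its class computed alike show +1.6 kcal/mol in the median for that change, eight of ten between +1.1 kcal/mol and +1.8 kcal/mol: this step lies inside that span. The barrier at M06-2X/def2-TZVP with the class's median added came within 0.5 kcal/mol of the barrier at ωB97M-V/def2-TZVP in eight of ten or more of these steps: allow for as much on a next step of the class. This step's own sum, 34.7 kcal/mol, misses its barrier at ωB97M-V/def2-TZVP by 0.1 kcal/mol: within the allowance; without the median added the miss is 1.7 kcal/mol; this step is itself among the 48 steps counted.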